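In `C[c:2]1[c:7](N)[n:9][nH][c:1]1O>>C[C:2]1=[C:7](N)[N:9]2N[C:1]21O` a methyl group sits on C2, an amino group on C7 and a hydroxyl group on C1, with C2 standing between C1 and C7. The steps of one class all share one pattern of changing bonds between the same elements; in this step a carbon-nitrogen bond forms, an aromatic carbon-carbon bond becomes a double bond, an aromatic carbon-carbon bond becomes a single bond, two aromatic carbon-nitrogen bonds become single bonds and an aromatic nitrogen-nitrogen bond becomes a single bond; the members are steps that start from one molecule, taken from two public data sets and computed anew. For the class it counts which bonds change and which of them share an atom, nothing else in the molecule; no member has more than 10 non-hydrogen atoms. The reactant is a pyrazole: a five-membered ring with two neighbouring nitrogens, one of which carries a hydrogen, and a substituent on each of its three carbons. N9 carries no hydrogen and is bonded to C7 and to the other ring nitrogen. That second nitrogen lies between N9 and C1, and C1 and N9 have no bond to each other as drawn. In this step the new bond C1-N9 forms across the ring. C1-C2 drops to a single bond, C7-N9 drops to a single bond, and C7-C2 rises to a double bond. The product is bicyclic: a three-membered ring of two nitrogens and one carbon shares a bond with a four-membered ring of three carbons and one nitrogen. C1 now bears the hydroxyl group, C2, N9 and the nitrogen with its hydrogen, all through single bonds. N9 now bears three single bonds, to C1, C7 and that same nitrogen. The methyl and amino groups now sit on the two ends of a carbon-carbon double bond in the four-membered ring. On geometries from B3LYP-D3(BJ)/def2-SVP throughout: electronic energies in the gas phase, with barriers from the minimum at the reactant end of the path. At B3LYP-D3(BJ)/def2-SVP this step's barrier is 85.3 kcal/mol, at ωB97M-V/def2-TZVP 81.0 kcal/mol: a move by -4.3 kcal/mol. Eight of ten of the 55 steps of its class computed alike show a move between -5.6 kcal/mol and -4.1 kcal/mol, with a median of -5.1 kcal/mol: this step lies inside that span. What to allow for on a next step of this class computed alike: 1.0 kcal/mol around the barrier at B3LYP-D3(BJ)/def2-SVP with the class's median added, as in eight of ten or more of these steps. Taken as it is, this step's barrier at B3LYP-D3(BJ)/def2-SVP misses the one at ωB97M-V/def2-TZVP by 4.3 kcal/mol; with the median added the sum reads 80.2 kcal/mol and misses by 0.8 kcal/mol: within the allowance. This step is one of the 55 steps counted.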